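`C[C-:7]([N+:10](c1cccnc1)=[CH2:2])[CH:9]=[C:6](C)[CH3:5]`

Look for the two bonds that have to change, H5-C2 to be made and H5-C5 to be broken, in the reaction as drawn: `C[C-:7]([N+:10](c1cccnc1)=[CH2:2])[CH:9]=[C:6](C)[CH3:5]>>C/[C:7]([N:10](c1cccnc1)[CH3:2])=[CH:9]/[C:6](C)=[CH2:5]`.

As drawn, from left to right, this step is a [1,6] shift of hydrogen from a methyl group, cis to the dipole on the far carbon of the vinyl group, to the methylene end of a vinyl azomethine ylide, giving an N-methyl-1-aminodiene.

What do you have on the left? The ylide `[CH2:2]=[N+:10](c1cccnc1)[C-:7](C)[CH:9]=[C:6](C)[CH3:5]`, a single molecule with a positive formal charge on N10 and a negative formal charge on C7. Where does H5 start? On C5, one of the two methyl groups on C6. Where does it end? On C2, a methylene end with two hydrogens, drawn double-bonded to N10, and N10 also bears the pyridine ring. What stands on the right? The product `[CH2:5]=[C:6](C)/[CH:9]=[C:7](/C)[N:10]([CH3:2])c1cccnc1`, again a single molecule, now with no formal charge on any atom. On this side C2 is a methyl group on N10, and N10-C2 drops to a single bond. C5 has lost H5 and is a terminal methylene group, and C5-C6 rises to a double bond. And what of the chain between C6 and C7? C6-C9 drops to a single bond, and C9-C7 rises to a double bond.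

In this class one molecule becomes another; the level is B3LYP-D3(BJ)/def2-SVP in the gas phase, for geometries and harmonic frequencies too; the two reaction energies told here are taken between the reactant and the product, each at its lowest located minimum, as the product side's energy less the reactant side's. The electronic reaction energy of this step, -27.1 kcal/mol, becomes -26.0 kcal/mol with zero-point energy: the correction amounts to +1.1 kcal/mol. Every vibration keeps some energy even at absolute zero, its zero-point energy, and the correction is the change of that energy; the number of molecules stays the same, so no free motion is traded for vibration: the correction comes from vibrations that have grown stiffer or softer. Leaving the class aside and counting all 17,607 computed steps in which one molecule becomes another, none larger than 26 non-hydrogen atoms, the corrections have 0.0 kcal/mol as their median, and four in five of them lie from -0.9 kcal/mol to +1.9 kcal/mol; without a class to go by, the rule by the count of molecules gives the estimate: the electronic reaction energy itself, with a margin of 1.9 kcal/mol. In this one class 127 steps are counted: median correction +1.0 kcal/mol, four fifths of them between +0.6 kcal/mol and +1.6 kcal/mol; this step lies inside that range. The class's own rule puts the reaction energy with zero-point energy of a further step of the class at its electronic reaction energy plus 1.0 kcal/mol, margin 0.6 kcal/mol, that range's farthest reach from its median, which covers at least four in five of the counted steps; such a margin covers the correction alone and says nothing of how accurate either reaction energy is; this class's margin exceeds half of its median correction (0.6 kcal/mol against 1.0 kcal/mol): four in five counted steps are corrected the same way, by anything from +0.6 kcal/mol to +1.6 kcal/mol, so the class's rule gives the sign rather than the amount. Here the rule by the count of molecules leaves -27.1 kcal/mol as it stands, and the calculation gives -26.0 kcal/mol: a gap of 1.1 kcal/mol, inside that rule's margin of 1.9 kcal/mol. By the class's median, -27.1 kcal/mol plus 1.0 kcal/mol, the estimate for this step is -26.1 kcal/mol: a gap of 0.1 kcal/mol to the computed -26.0 kcal/mol, inside the class's margin of 0.6 kcal/mol; the nearer estimate is the class's.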